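Which bonds change when this chlorinated diene meets this cyano-bearing alkyne, and what does each reacting carbon bear in the new ring? The groups on and next to the reacting atoms can be read off the reaction as drawn, `C[C:3](=[CH2:4])/[CH:5]=[CH:1]/Cl.N#C[C:7]#[CH:2]>>C[C:3]1=[CH:5][C@H:1](Cl)[C:7](C#N)=[CH:2][CH2:4]1`. The step drawn here, read from left to right, is a Diels-Alder reaction with an alkyne as the dienophile.

In the diene `[CH2:4]=[C:3](C)/[CH:5]=[CH:1]/Cl`, the four reacting carbons run in the chain C4, C3, C5, C1. C4 is a methylene end with two hydrogens and is doubly bonded to C3. C3 carries a methyl group and is singly bonded to C5. C5 bears one hydrogen and is doubly bonded to C1. C1, the other end of the diene, bears one hydrogen and a chlorine atom.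

In the alkyne `[CH:2]#[C:7]C#N`, C2 and C7 are joined by a triple bond. C2 bears one hydrogen, and C7 bears the cyano group, whose own carbon and nitrogen are not reacting atoms.

Two bonds form. C4-C2 joins the methylene end of the diene to the hydrogen-bearing alkyne carbon, and C1-C7 joins the chlorine-bearing end to the cyano-bearing alkyne carbon. Within the diene, C4-C3 drops to a single bond, C5-C1 drops to a single bond, and C3-C5 rises to a double bond. C2-C7, triple in the alkyne, drops to a double bond. No bond breaks, and the chlorine remains on C1.

The product `C[C:3]1=[CH:5][C@H:1](Cl)[C:7](C#N)=[CH:2][CH2:4]1` has a new six-membered ring of carbon atoms with double bonds at C3-C5 and C2-C7. C4 is now a ring methylene, and C1 is a stereocentre, its chlorine on the ring atom next to the cyano-bearing C7.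

B3LYP-D3(BJ)/def2-SVP, gas phase, for energies, geometries and harmonic frequencies alike; in this class two molecules meet at the saddle point, and both barriers count from the separated molecules. Added here is the change in zero-point energy, the energy that a molecule's vibrations keep even at absolute zero. This reaction's barrier: 12.4 kcal/mol in electronic energy, 13.0 kcal/mol with zero-point energy; the correction is +0.6 kcal/mol. In the 78 reactions counted for this class the median correction is +1.0 kcal/mol, four in five from +0.6 kcal/mol to +1.2 kcal/mol. Adding 1.0 kcal/mol to the electronic barrier of each of these reactions gave the one with zero-point energy to within 0.4 kcal/mol in at least four cases in five: the margin to keep. Here: 13.4 kcal/mol by the sum, 13.0 kcal/mol by the calculation: 0.4 kcal/mol apart, inside the margin. With the geometries unchanged, a better level, ωB97M-V/def2-TZVP, gives this step an electronic barrier of 20.5 kcal/mol.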